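`CCc1cccc([C:7]#[N+:6][S-:8])c1.[CH:3]#[CH:4]`

What does the step drawn here make of its two molecules, and what does the calculation say about it? C7 of the nitrile sulfide carries a benzene ring with an ethyl group meta to C7, N6 stands next to C7, and S8 stands on N6 with nothing further attached, while C3 and C4 of the other molecule each carry one hydrogen: `CCc1cccc([C:7]#[N+:6][S-:8])c1.[CH:3]#[CH:4]>>CCc1cccc(-[c:7]2[n:6][s:8][cH:4][cH:3]2)c1`. The step drawn here, read from left to right, is a 1,3-dipolar cycloaddition of a nitrile sulfide to an alkyne.

The nitrile sulfide `CCc1cccc([C:7]#[N+:6][S-:8])c1` is drawn with a triple bond C7-N6, a formal positive charge on N6 and a formal negative charge on S8. The partner `[CH:3]#[CH:4]` is acetylene, with a triple bond between C3 and C4. The product `CCc1cccc(-[c:7]2[cH:3][cH:4][s:8][n:6]2)c1` is a single uncharged molecule, an isothiazole, whose five-membered ring runs through C7, N6, S8, C4 and C3, with the ethylphenyl group on C7. New on the product side are C7-C3 and S8-C4, the two bonds that form between the molecules. No bond breaks as drawn. C7-N6 and C3-C4 are triple bonds on the reactant side and ring bonds on the product side.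

The comparison is of electronic energies in the gas phase; the geometries come from B3LYP-D3(BJ)/def2-SVP and stay the same at both levels; a reaction energy is the difference between the separate, relaxed molecules of the two sides. At B3LYP-D3(BJ)/def2-SVP this step's reaction energy is -82.1 kcal/mol; at ωB97M-V/def2-TZVP it is -87.8 kcal/mol; that is a shift of -5.7 kcal/mol. In this class, with 396 steps counted, the median shift is -6.5 kcal/mol, with eight of ten between -8.3 kcal/mol and -4.7 kcal/mol; this step, one of those counted, lies inside that span. For a further step of this class, the class's rule gives its reaction energy at ωB97M-V/def2-TZVP as the one at B3LYP-D3(BJ)/def2-SVP less 6.5 kcal/mol, allowing 1.8 kcal/mol, that span's farthest reach from its median; the margin is on the shift between the two levels alone, not on how accurate either level is. Worked on this step, -82.1 kcal/mol less 6.5 kcal/mol makes -88.6 kcal/mol, against -87.8 kcal/mol at ωB97M-V/def2-TZVP, 0.8 kcal/mol away, inside the margin.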